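`C=[C:2](C/[N:4]=[CH:1]\N)[NH:8]C`

Bonds to make and break here, by label: N8-C1, C2-N4, N8-C2 and C1-N4, in `C=[C:2](C/[N:4]=[CH:1]\N)[NH:8]C>>C=[C:2]1C[N:4]1[CH:1](N)[NH:8]C`. This step is classed by the bonds that change in it: two carbon-nitrogen bonds form, a carbon-nitrogen bond breaks and a carbon-nitrogen double bond becomes a single bond; the other members are steps that start from one molecule, taken from a public data set and computed anew, that share this pattern. The class takes in which changing bonds share an atom and leaves out all else in a structure; in size the members go up to 10 non-hydrogen atoms.

Reactant first: one open-chain molecule. C2 carries three things: a terminal methylene on a double bond, the amine nitrogen N8 with its methyl group and one hydrogen, and a methylene carbon that links on to N4. N4 has no hydrogen and is double-bonded to C1. C1 carries one hydrogen and an amino group. Note to self on the bookkeeping: N8-C2 breaks and N8-C1 forms, so the methylamino group changes carbon. C2-N4 forms, and C1-N4 drops to a single bond. At the saddle point, N8, C1, N4 and C2 make up a ring of four atoms. The product, `C=[C:2]1C[N:4]1[CH:1](N)[NH:8]C`, has a new ring of three atoms: C2, N4 and the methylene carbon that links them, with the terminal methylene outside the ring on C2. N4 now bears three single bonds, all to carbon. C1 now bears N4, N8, the amino group and one hydrogen.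

B3LYP-D3(BJ)/def2-SVP, gas phase, for energies, geometries and harmonic frequencies alike; in this class one molecule passes through the saddle point, and both barriers count from the minimum at the reactant end of the path. Zero-point energy is what a molecule's vibrations keep at absolute zero; a barrier takes in its change from starting point to saddle point. This step's barrier: 88.8 kcal/mol in electronic energy, 86.9 kcal/mol with zero-point energy; the correction is -1.9 kcal/mol. Four in five of 97 counted steps of the class show a correction from -3.4 kcal/mol to -1.0 kcal/mol, median -1.9 kcal/mol; this step's correction lies inside that range. On a further step of the class take 1.9 kcal/mol off the electronic barrier and keep a margin of 1.5 kcal/mol: that held in at least four of five counted steps. Checked on this step itself: 86.9 kcal/mol from the rule, 86.9 kcal/mol from the calculation, a distance of 0.0 kcal/mol, inside the margin.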